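`FC(F)[C:7](=[CH2:9])[N-:1][N+:4]#[C:2]c1ccccc1`

The bonds to watch are C2-C9, N1-C7, C2-N4 and C7-C9, and the reaction as drawn holds all four: `FC(F)[C:7](=[CH2:9])[N-:1][N+:4]#[C:2]c1ccccc1>>FC(F)[C:7]1=[N:1][N:4]=[C:2](c2ccccc2)[CH2:9]1`. As drawn, from left to right, this step is a 1,5-electrocyclisation of an N-vinyl nitrile imine.

The reactant is one open chain, with no ring in it apart from the phenyl group. Read from its methylene end, the chain runs C9, C7, N1, N4, C2. C9 is a terminal carbon with two hydrogens, joined by a double bond to C7. C7 bears the difluoromethyl group and is joined by a single bond to N1. N1 carries the formal negative charge and is bonded to N4, which carries the formal positive charge. N4 is joined by a triple bond to C2, and C2 bears the phenyl group. The two ends of this five-atom chain are C9 and C2, and these are the atoms that have to meet.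

Nothing is added or lost on the way: reactant and product have the same atoms, so one molecule goes in and one comes out. C2-C9 is the one bond that forms. No bond is drawn as broken, and the other three changes are changes of order. C7-C9 drops to a single bond. N1-C7 rises to a double bond. C2-N4 drops to a double bond. The bond between the two nitrogens is drawn single on both sides, and the phenyl and difluoromethyl groups stay on the carbons that bore them.

The product is a five-membered ring, closed by the new bond, with no formal charges left on it as drawn, and C9 is now a methylene group between the two ring carbons that carry the substituents.

In this class one molecule passes through the saddle point; level, geometries and harmonic frequencies: B3LYP-D3(BJ)/def2-SVP; an ideal gas, 298.15 K, 1 atm; barriers count from the reactant at its lowest located minimum. The Gibbs free energy of activation is the electronic barrier plus the changes in zero-point energy and thermal enthalpy, plus the entropy term, which is minus the temperature times the change in entropy. 18.2 kcal/mol in electronic energy, 18.8 kcal/mol in free energy: a correction of +0.6 kcal/mol. By itself the entropy term is +1.8 kcal/mol: on one molecule's way to the saddle point, translation and nearly all rotation stay as they were. Four in five of 99 counted reactions of the class show a correction from -0.1 kcal/mol to +1.2 kcal/mol, median +0.7 kcal/mol; here it lies inside that range. A margin of 0.8 kcal/mol around the electronic barrier plus 0.7 kcal/mol took in at least four in five of these reactions: keep it for a further reaction. Here: 18.9 kcal/mol by the sum, 18.8 kcal/mol by the calculation: 0.1 kcal/mol apart, inside the margin.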